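`[CH:1]#[N+:8][NH-:3].COC[C:6](C(=O)OC)=[CH2:2]`

Student: When these two molecules close up into a ring, what happens to each bond along the way, and how high is the hill?

Tutor: Begin with the bonds themselves. C1-C2 forms and N3-C6 forms; these are the two new bonds. The whole change is `[CH:1]#[N+:8][NH-:3].COC[C:6](C(=O)OC)=[CH2:2]>>COC[C@:6]1(C(=O)OC)[NH:3][N:8]=[CH:1][CH2:2]1`. The three-atom partner is `[CH:1]#[N+:8][NH-:3]`. In it C1 is a carbon end bearing one hydrogen, N8 is the middle nitrogen with the formal positive charge, and N3 is the nitrogen end that bears a hydrogen and the formal negative charge. The other partner is `COC[C:6](C(=O)OC)=[CH2:2]`. Its double bond joins the methylene end C2 to C6, and C6 carries both the methyl ester group and the methoxymethyl group.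

Now read the product, `COC[C@:6]1(C(=O)OC)[NH:3][N:8]=[CH:1][CH2:2]1`. C1 is joined to C2, and N3 is joined to C6, so a ring closes. Going round it you meet C6, N3, N8, C1 and C2, a ring of five atoms as drawn. C2-C6 drops to a single bond. C1-N8, drawn triple at the start, is drawn double in the product. C6 now has four different neighbours and is a stereocentre.

That leaves several things open. Where on the path does the transition state lie? How high is it? Does the path pass through any resting place? Where does each new bond reach the midpoint of its change?

Two conventions come before the answers. On bonding, by bond order is meant the Wiberg bond order in the IAO basis, by charge the IAO charge. On energies, what follows is electronic energy at B3LYP-D3(BJ)/def2-SVP in the gas phase wherever nothing else is named, with each barrier counted from the complex of the two partners.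

Look at the reactant end of the path, at the two gaps that must close. In the calculation, 3% into the stretch of the path in which the bonds change, the electronic energy at B3LYP-D3(BJ)/def2-SVP in the gas phase stands at 2.0 kcal/mol above the complex of the two partners; C1-C2 is 2.61 Å long (bond order 0.10), N3-C6 is 2.71 Å long (0.06).

Next, the saddle point. The reacting atoms there form a ring of five atoms, with the ester carbonyl group s-trans to the reacting C2-C6 double bond. As for its place, the transition state comes at 25% of the stretch of the path in which the bonds change. Judged by how far the bond changes have come, the transition state is early. Its height comes out as a 4.0 kcal/mol barrier in electronic energy above the complex of the two partners at B3LYP-D3(BJ)/def2-SVP in the gas phase. On the same geometry, the second method yields a 6.2 kcal/mol barrier in electronic energy above the complex of the two partners at ωB97M-V/def2-TZVP//B3LYP-D3(BJ)/def2-SVP in the gas phase.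

What about a resting place? The path runs in one stage.

Now the two midpoints. For the carbon-carbon bond, C1-C2 reaches half of its change at 40% of the stretch of the path in which the bonds change. For the nitrogen-carbon bond, N3-C6 reaches half of its change at 58% of that stretch.

Finally, go to the product end and look again at the same two distances, and at the energy. There, 97% into the stretch of the path in which the bonds change, the electronic energy at B3LYP-D3(BJ)/def2-SVP in the gas phase stands at 45.0 kcal/mol below the complex of the two partners; C1-C2 is 1.52 Å long (bond order 0.99), N3-C6 is 1.70 Å long (0.85).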